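In `O=[S:1]1(=O)[CH2:8][CH:7]=[C:5](c2ncco2)[C@H:3]1c1ccccc1>>O=[S:1]=O.c1ccc(/[CH:3]=[C:5](\c2ncco2)[CH:7]=[CH2:8])cc1`, a phenyl group and a hydrogen sit on C3, a ring carbon bound to the sulfur atom S1, and an oxazole ring sits on the neighbouring ring carbon C5. The oxazole ring is attached through its carbon between nitrogen and oxygen. C3 is a stereocentre. C8, the other carbon bound to S1, is a methylene carbon with two hydrogens and no further group, and C7, which lies between C8 and C5, bears one hydrogen. S1 carries two doubly bonded oxygens. The reactant is a five-membered cyclic sulfone with one carbon-carbon double bond in its ring. That double bond is C7-C5, so the oxazole ring stands on an alkene carbon and the phenyl group on the saturated carbon next to it. In the reaction, C3-S1 and C8-S1 break in the same step, and S1 leaves with its two oxygens as sulfur dioxide. C7-C5 drops to a single bond, and C8-C7 and C5-C3 each rise to a double bond. The remaining product is an open-chain diene: C8 now ends the chain as a methylene carbon, and C3 bears its phenyl group and one hydrogen beside the new double bond.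

The numbers of 34 reactions of our own computing, each, as drawn, a cheletropic loss of sulfur dioxide from a 3-sulfolene to a diene, stand together on a card (a summary in numbers, counted over reactions of one class) of this reaction's class; all of them start from a 2-methyl-3-sulfolene with a group at position 3, or a 2-phenyl-3-sulfolene with a group at position 3 or 4; of each the card counts the path that forms the new stereogenic double bond in the (Z) form. Energies are electronic energies at ωB97M-V/def2-TZVP//B3LYP-D3(BJ)/def2-SVP in the gas phase; a barrier counts from the minimum at the reactant end of the path. Half of the card's barriers lie under 33.0 kcal/mol, half over it; the middle eight tenths reach from 31.9 kcal/mol to 37.2 kcal/mol. On its own members, one left out at a time, the card's estimate errs by 1.5 kcal/mol on the mean and stays within two kcal/mol for 74% of them. The estimate for this reaction is 33.0 kcal/mol: the median of the members beside it. 31.7 kcal/mol is the barrier from this reaction's own calculation. This reaction's barrier falls under the lower end of the span of eight of ten of the card's barriers. The estimate stands 1.3 kcal/mol too high, which is about as large as the 1.5 kcal/mol that the card errs by on the mean. For the two breaking bonds the card keeps two counts: one of the shorter and one of the longer in each reaction; at the saddle point, the shorter breaking bond (C3-S1 here) measures 2.17 Å to 2.29 Å in eight of ten of the card's reactions, 2.21 Å by the card's estimate and 2.29 Å in the calculation; the longer breaking bond (C8-S1 here) measures 2.36 Å to 2.52 Å in eight of ten of the card's reactions, 2.41 Å by the card's estimate and 2.35 Å in the calculation.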